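The bonds to be made and broken are read from the labelled atoms of the two sides: `C/[N+:5]([O-:1])=[CH:6]/C1CC1.CS(=O)(=O)[C:2]#[N:3]>>CS(=O)(=O)[C:2]1=[N:3][C@H:6](C2CC2)[N:5](C)[O:1]1`. The step drawn here, read from left to right, is a 1,3-dipolar cycloaddition of a nitrone to a cyano group. The left side holds two molecules. In the nitrone, N5 bears a formal positive charge and a methyl group, and O1 bears a formal negative charge. C6 carries a hydrogen and a cyclopropyl group, and the drawing places the cyclopropyl group across the C6-N5 double bond from the methyl group. The partner is methanesulfonyl cyanide, whose cyano group has C2 triply bonded to N3; C2 carries the methylsulfonyl group. The right side holds one molecule, a five-membered ring of O1, C2, N3, C6 and N5, drawn with no formal charges. Two bonds are new there, and each links one former molecule to the other: C6-N3 joins the nitrone carbon to the cyano nitrogen, and O1-C2 joins the nitrone oxygen to the cyano carbon. No bond between two atoms is lost. C6-N5 drops to a single bond. N3-C2, triple on the left, is a double bond inside the ring. In the product C6 is a stereocentre, drawn in one configuration. The class is one in which two molecules become one; energies, geometries and harmonic frequencies alike come from B3LYP-D3(BJ)/def2-SVP, gas phase; both reaction energies are differences between the separate, relaxed molecules of the two sides, product side less reactant side. The correction of this step is +3.6 kcal/mol: its reaction energy is -34.6 kcal/mol in electronic energy and -31.0 kcal/mol with zero-point energy. Zero-point energy is what vibrations hold even at absolute zero; one molecule made from two has more vibrations than the two had together. Leaving the class aside and counting all 22,029 computed steps in which two molecules become one, none larger than 28 non-hydrogen atoms, the correction has a median of +4.5 kcal/mol, and four in five lie between +3.4 kcal/mol and +5.6 kcal/mol; for a similar step of a class not counted here: add 4.5 kcal/mol to its electronic reaction energy; margin 1.1 kcal/mol. That count is mostly of cycloadditions, though, and a whole class of any kind can lie outside its margin. Within the class, over 67 counted steps, the correction has its median at +3.6 kcal/mol; +3.3 kcal/mol to +3.8 kcal/mol holds four of five; this step lies inside that range. The finer rule puts the reaction energy with zero-point energy of a further step of the class at its electronic reaction energy plus 3.6 kcal/mol, margin 0.3 kcal/mol (how far that range reaches from its median); a margin here is on the correction alone, not on the reaction energy's own accuracy. On this step, by the count of molecules alone, -34.6 kcal/mol plus 4.5 kcal/mol gives -30.1 kcal/mol, 0.9 kcal/mol from the computed -31.0 kcal/mol: inside the count's margin of 1.1 kcal/mol. With the class's median, -34.6 kcal/mol plus 3.6 kcal/mol, the estimate for this step, -31.0 kcal/mol, meets the computed value to the tenth; on this step the class's rule is the closer of the two.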